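`COC(=O)c1ccc([C:3]2=[CH:2][CH2:8]C[CH2:1]2)cc1`

A benzene ring with a methyl ester at its para position sits on C3 of a cyclopentene, and C3 stands next to both C1 and C2 in the reaction as drawn: `COC(=O)c1ccc([C:3]2=[CH:2][CH2:8]C[CH2:1]2)cc1>>COC(=O)c1ccc([C:3]2=[CH:1]C[CH:8]=[CH:2]2)cc1.[H][H]`. As drawn, from left to right, this step is a loss of dihydrogen from a five-membered ring (a 1,4-elimination across the ring).

Read round the ring of the starting material, the atoms run C3, C2, C8, an unlabelled methylene carbon, C1, and back to C3. Its one ring double bond joins C2 and C3. C3 carries the aryl group and bears no hydrogen. C2 is the alkene carbon with one hydrogen, and its other ring neighbour is C8. C8 and C1 are both methylene carbons: C8 bears H8 and one further hydrogen, and C1 bears H1 and one further hydrogen. The two carbons that give up hydrogen therefore lie on either side of the unlabelled methylene, and on the other way round the ring they are linked through C2 and C3. C1 is bonded directly to the aryl-bearing carbon, and C8 is bonded to the alkene carbon that carries only hydrogen. The oxygens of the molecule all belong to the ester group, which stands on the benzene ring opposite the link to C3.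

Two bonds break and one forms: C8-H8 breaks, C1-H1 breaks, and H8-H1 forms, which gives the dihydrogen on the product side. What is new in the other product is a cyclopentadiene ring. C8-C2 rises to a double bond, C3-C1 rises to a double bond, and C2-C3 drops to a single bond. C1, C2 and C8 each now bear one hydrogen, and C3 keeps the aryl group.

Both barriers count from the reactant at its lowest located minimum, at B3LYP-D3(BJ)/def2-SVP in the gas phase, with geometries and harmonic frequencies of that level; in this class one molecule passes through the saddle point. Zero-point energy is what a molecule's vibrations keep at absolute zero; a barrier takes in its change from starting point to saddle point. 61.1 kcal/mol in electronic energy, 56.0 kcal/mol with zero-point energy: a correction of -5.1 kcal/mol. In the 159 reactions counted for this class the median correction is -4.6 kcal/mol, four in five from -5.1 kcal/mol to -4.5 kcal/mol. What to try on a further reaction of the class: take off 4.6 kcal/mol, allow a margin of 0.5 kcal/mol; at least four cases in five stayed inside that. What the median correction gives here, 56.5 kcal/mol, misses the computed 56.0 kcal/mol by 0.5 kcal/mol: inside the margin.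

How often such an estimate holds was counted on some computed cases of the class; for further cases it may hold less often.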